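The drawn reaction, `c1cc(ccc1-c1nc2n(c1SC#N)n[c:6]([CH2:4]c1ccc(Cl)cc1)s2)F.C1([N:8](C(=O)c2ccccc21)[O:1])=O>>C(#N)Sc1c(nc2s[c:6]([CH:4]c3ccc(cc3)Cl)nn12)-c1ccc(F)cc1.[OH:1][N:8]1C(=O)c2c(C1=O)cccc2`, has its reacting carbon C4 in a methylene group of the substrate: C4 carries H4, a second hydrogen and a chlorophenyl ring, and it is bonded to the ring carbon C6. The core of the substrate is two fused five-membered rings. C6 lies between the sulfur and a nitrogen of one of them; the other ring bears a thiocyanate group and a fluorophenyl ring. In the phthalimide oxyl, the radical oxygen O1 is bonded to N8, and N8 is flanked by the two carbonyl groups of the phthalimide ring.

The reaction is a hydrogen atom transfer to the phthalimide N-oxyl radical.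

H4-O1 forms and C4-H4 breaks. In the products, C4 bears one hydrogen and an unpaired electron, and O1 carries the former H4 as a hydroxyl group on N8.

What does the transition state look like: how far is H4 from each of its two neighbours? The computed saddle point shows lengths of 1.25 Å for H4-O1 and 1.30 Å for C4-H4. As a yardstick, the two outer structures show C4-H4 at 1.09 Å at the reactant end and an H4-O1 distance of 0.97 Å at the product end.

The drawing leaves two neighbouring bonds open. C6-C4 and N8-O1 appear as single bonds on both sides, yet each joins a reacting atom to the rest of its molecule. Do their lengths stay the same across the three structures? For the bond from C4 into the ring, the computation finds C6-C4 at 1.50 Å at the reactant end, a C6-C4 distance of 1.46 Å in the transition structure and a C6-C4 distance of 1.41 Å at the path's end. At the oxygen of the phthalimide oxyl, the corresponding values are an N8-O1 distance of 1.25 Å at the reactant end, an N8-O1 distance of 1.31 Å in the transition state and an N8-O1 distance of 1.36 Å at the path's product end.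

Two questions remain, and both concern energy: how large is the barrier, and where does the step finish relative to where it began? From here on, gas-phase electronic energy is meant, counted from the partners' complex. The structures and energies were computed with OrbMol v2, which is a neural network potential. The potential stands in for ωB97M-V/def2-TZVPD. The electronic energies were corrected by a small network taught on related steps at the potential's target DFT level. Reaching the saddle point with H4 between C4 and O1 requires a 21.1 kcal/mol barrier. For the step as a whole, the calculation returns a reaction energy that comes to -2.5 kcal/mol between the two end minima, the products lying together as one complex. The barrier starts from one arrangement and conformer of the partners, and a lower one is not ruled out. Electronic energies include no zero-point energy, and a hydrogen moves in this step.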